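`CO[C@:8]12[CH:4]=[CH:6][C@H:3]([C:10](=O)[O:5]1)[CH:9]=[C:1]2SC`

Which bonds have to break here, and which have to be made? You start from C3-C10 and C8-O5, the two bonds that have to break, and you read them off the reaction as drawn: `CO[C@:8]12[CH:4]=[CH:6][C@H:3]([C:10](=O)[O:5]1)[CH:9]=[C:1]2SC>>CO[c:8]1[cH:4][cH:6][cH:3][cH:9][c:1]1SC.O=[C:10]=[O:5]`. The step drawn here, read from left to right, is a retro-Diels-Alder loss of carbon dioxide from the bicyclic adduct of a 2-pyrone and an alkyne.

What is the reactant? You have two bridgehead carbons, C3 and C8, joined by three bridges of two atoms each: C4 and C6, C9 and C1, and the lactone bridge of C10 and O5. C3 carries a hydrogen, and C10 carries a carbonyl oxygen. C8 carries a methoxy group beside O5, and C1 carries a methylsulfanyl group.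

What are the products? One is carbon dioxide, made of C10, O5 and the carbonyl oxygen. The other is a benzene ring built from C8, C4, C6, C3, C9 and C1, with the methoxy group on C8 and the methylsulfanyl group on its neighbour C1.

Which new bonds do you find on the product side? Between atoms that start apart, none: every pair bonded in the products is already bonded in the reactant. O5-C10 rises to a double bond. In the six-membered carbon ring, C6-C4 and C9-C1 are drawn double in the reactant, C3-C6, C3-C9, C4-C8 and C8-C1 are drawn single, and in the product each of them is a bond of the benzene ring.

One set of geometries, optimised at B3LYP-D3(BJ)/def2-SVP, serves both levels; all energies are electronic energies in the gas phase; a reaction energy is the difference between the separate, relaxed molecules of the two sides. At B3LYP-D3(BJ)/def2-SVP this step's reaction energy is -44.2 kcal/mol; at ωB97M-V/def2-TZVP it is -39.3 kcal/mol: the reaction energy shifts by +4.9 kcal/mol. For this class (367 counted steps), the shift has its median at +3.6 kcal/mol; +3.0 kcal/mol to +4.4 kcal/mol holds eight of ten; this step, one of those counted, lies over that span. For a further step of this class, its reaction energy at B3LYP-D3(BJ)/def2-SVP plus 3.6 kcal/mol stands for the one at ωB97M-V/def2-TZVP, with a margin of 0.8 kcal/mol (how far that span reaches from its median); such a margin covers the move from one level to the other and says nothing of the error left at the second. Applied to this step, the rule turns -44.2 kcal/mol into -40.6 kcal/mol (plus 3.6 kcal/mol), against -39.3 kcal/mol at ωB97M-V/def2-TZVP; the two values lie 1.3 kcal/mol apart, outside the margin.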